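The question is which bonds change in `O=[C:8]=[CH2:3].COC[C:4]#[CH:2]>>COC[C:4]1=[CH:2][CH2:3][C:8]1=O` and what stands at the atoms that react. The step drawn here, read from left to right, is a [2+2] cycloaddition of a ketene with an alkyne to a cyclobutenone. Two bonds have to be made, C3-C2 and C8-C4, and none is broken outright: C3-C8 drops to a single bond, and C4-C2 goes from triple to double. The ketene `[CH2:3]=[C:8]=O` brings C3, a methylene end with two hydrogens, and C8, which carries the doubly bound oxygen. The alkyne `[CH:2]#[C:4]COC` brings C2, which bears one hydrogen, and C4, which bears the methoxymethyl group. In the product `COC[C:4]1=[CH:2][CH2:3][C:8]1=O` a four-membered ring joins C4, C2, C3 and C8, with the methoxymethyl group on the ring carbon bonded to the carbonyl carbon C8. The zero of every barrier is the separated molecules; every barrier here is an electronic energy at B3LYP-D3(BJ)/def2-SVP; no structure was relaxed in a solvent model: each such model acts on the gas-phase geometries as they are. From the gas phase to a conductor-like polarizable continuum model of acetonitrile this step's barrier goes from 23.4 kcal/mol to 22.0 kcal/mol, a shift of -1.4 kcal/mol with the change of medium. Taking the 80 counted steps of the class together, the median shift of the barrier is -1.7 kcal/mol; eight of ten lie between -3.2 kcal/mol and -0.4 kcal/mol; this step belongs to those counted and lies within that span. As for a further step of this class, the barrier in the gas phase less 1.7 kcal/mol serves as the estimate of the one in the conductor-like model of acetonitrile; that estimate has a margin of 1.5 kcal/mol, the farthest that the span runs from its median; the margin is as wide as the shift scatters in the class and says nothing of a model's accuracy; more than half of the median shift is margin here (1.5 kcal/mol of 1.7 kcal/mol): the direction carries to a further step, the size much less so. This step's barrier by the rule is 23.4 kcal/mol less 1.7 kcal/mol, which is 21.7 kcal/mol; in the conductor-like model of acetonitrile the calculation finds 22.0 kcal/mol, and that leaves 0.3 kcal/mol, inside the margin; the barrier in the gas phase, left as it is, lies 1.4 kcal/mol from the value computed in the conductor-like model of acetonitrile.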